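`C[C:2](F)=[C:7]=O.C1[CH:1]=[CH:8]1`

On C2 of the ketene `C[C:2](F)=[C:7]=O` sit a methyl group and a fluorine atom; C2 is doubly bonded to C7, and C7 carries no group beyond its doubly bonded oxygen. The other reactant, `C1[CH:1]=[CH:8]1`, is a cyclopropene: a three-membered ring of carbons with a double bond between C1 and C8. Each of these two atoms bears one hydrogen, and the third ring atom is an unlabelled methylene carbon. C1 and C8 carry identical substituents as drawn, whereas the two ketene carbons differ: C2 holds the methyl group and the fluorine atom, and C7 holds the oxygen. Neither reactant has a stereocentre as drawn. The reaction as drawn is `C[C:2](F)=[C:7]=O.C1[CH:1]=[CH:8]1>>C[C@@:2]1(F)[C:7](=O)[C@H:1]2C[C@@H:8]12`. As drawn, from left to right, this step is a [2+2] cycloaddition of a ketene with an alkene to a cyclobutanone. Two bonds form, both between the two molecules: C2-C8 joins the substituted ketene carbon to one alkene carbon, and C7-C1 joins the central ketene carbon to the other. C2-C7 drops to a single bond, and C1-C8 drops to a single bond. New in the product is a four-membered ring of carbons, running C2, C7, C1, C8, which shares C1-C8 with the three-membered ring. C2 now bears the methyl group, the fluorine atom, C7 and C8; C7 bears the doubly bonded oxygen, C2 and C1; C1 bears its hydrogen, the methylene carbon, C7 and C8; C8 bears its hydrogen, the methylene carbon, C1 and C2. The product as drawn has three stereocentres, at C2, C1 and C8, each with a defined configuration. Electronic energies in the gas phase, barriers from the separated molecules; both levels on geometries from B3LYP-D3(BJ)/def2-SVP. From B3LYP-D3(BJ)/def2-SVP to ωB97M-V/def2-TZVP this step's barrier goes from 2.1 kcal/mol to 7.2 kcal/mol: by +5.1 kcal/mol. That move has a median of +5.5 kcal/mol in its class (86 steps computed alike) and runs from +4.8 kcal/mol to +6.7 kcal/mol in eight of ten: this step lies inside that span. A next step of this class computed alike: its barrier at B3LYP-D3(BJ)/def2-SVP plus the class's median, give or take 1.2 kcal/mol, is what to expect at ωB97M-V/def2-TZVP: it held in eight of ten or more of these steps. This step's own sum, 7.6 kcal/mol, misses its barrier at ωB97M-V/def2-TZVP by 0.4 kcal/mol: within the allowance.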